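What sits on the reacting atoms? The nitrone is `CC(=O)/[CH:7]=[N+:6](/C)[O-:2]`. Its carbon C7 carries an acetyl group and one hydrogen and is double-bonded to N6. N6 carries a methyl group and is bonded to O2. The alkyne is `c1coc(C[C:9]#[CH:8])n1`. Its terminal carbon C8 carries a hydrogen. Its internal carbon C9 carries a methylene group that leads to an oxazole ring, attached at the ring carbon between nitrogen and oxygen.

Which bonds can the two molecules make? The nitrone atoms C7 and O2 each need an alkyne carbon, and there are two ways to pair them. One is the substituted carbon at carbon path: `CC(=O)/[CH:7]=[N+:6](/C)[O-:2].c1coc(C[C:9]#[CH:8])n1>>CC(=O)[C@@H:7]1[N:6](C)[O:2][CH:8]=[C:9]1Cc1ncco1`. There C7-C9 forms and O2-C8 forms. The other is the substituted carbon at oxygen path: `CC(=O)/[CH:7]=[N+:6](/C)[O-:2].c1coc(C[C:9]#[CH:8])n1>>CC(=O)[C@@H:7]1[N:6](C)[O:2][C:9](Cc2ncco2)=[CH:8]1`. There C7-C8 forms and O2-C9 forms. On both paths C7-N6 drops to a single bond, and the triple bond between C8 and C9 ends as a double bond. In the transition state of each path the reacting atoms form a ring of five atoms, and the carbonyl group on C7 is s-trans.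

Which pairing would one expect from the structures? The forecaster reasoned that the acetyl group on C7 would pull electron density out of the nitrone. It reasoned that the empty orbital of the nitrone would then be weighted most heavily on C7. The forecaster thought that the filled orbital of the alkyne would be largest on C8. Matching these lobes would put C7 against C8 and O2 against C9. The forecaster argued that the group on C9 would have little room beside the acetyl group on C7 and that it would have room beside O2. The forecaster expected that the substituted carbon at oxygen path would have the lower barrier.

The setting, unless another is named: electronic energy, ωB97M-V/def2-TZVP//B3LYP-D3(BJ)/def2-SVP, the gas phase, with a barrier measured from the separated molecules. The two barriers: the blind forecast that the substituted carbon at oxygen path would have the lower barrier does not hold: the barrier in electronic energy above the separated molecules at ωB97M-V/def2-TZVP//B3LYP-D3(BJ)/def2-SVP in the gas phase on the substituted carbon at oxygen path, 9.3 kcal/mol, and that on the substituted carbon at carbon path, 9.0 kcal/mol, are about the same.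

How wide is the gap between them? The barrier in electronic energy above the separated molecules at ωB97M-V/def2-TZVP//B3LYP-D3(BJ)/def2-SVP in the gas phase of the substituted carbon at carbon path and that of the substituted carbon at oxygen path lie 0.3 kcal/mol apart, which counts as about the same. The substituted carbon at carbon path and the substituted carbon at oxygen path lie too close to name a winner.

How far have the new bonds come at the transition states? Bond orders are Wiberg bond orders in the IAO basis, at B3LYP-D3(BJ)/def2-SVP. Take the substituted carbon at carbon path. There C7-C9 has made 32% of its change in bond order at the transition state of the substituted carbon at carbon path, and O2-C8 has made 35% of its change in bond order. O2-C8 and C7-C9 are about equally far along at the transition state of the substituted carbon at carbon path. The substituted carbon at oxygen path comes next. There C7-C8 has made 35% of its change in bond order at the transition state of the substituted carbon at oxygen path, and O2-C9 has made 30% of its change in bond order.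

Where on the path do the transition states lie? The transition state is early in both paths.

What do the two paths look like side by side at the transition state? The two paths are about the same in the mean share of their change in bond order that the two forming bonds have made and the synchronicity, all at the transition state.

Now the reaction energies of the two ring products. In the calculation, the reaction energy in electronic energy between the separate, relaxed molecules of the two sides at ωB97M-V/def2-TZVP//B3LYP-D3(BJ)/def2-SVP in the gas phase on the substituted carbon at oxygen path, -52.8 kcal/mol, and that on the substituted carbon at carbon path, -52.7 kcal/mol, are about the same.

And the barriers at the geometry's own level? Here the barrier in electronic energy above the separated molecules at B3LYP-D3(BJ)/def2-SVP in the gas phase on the substituted carbon at oxygen path, 4.9 kcal/mol, and that on the substituted carbon at carbon path, 4.2 kcal/mol, are about the same.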